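Let us start with what sits on each atom of `O=[C:5]1[CH2:7][C@@:3](c2ccccc2)(c2ccoc2)[O:4]1`. C3 carries a phenyl group, a furyl group and the ring oxygen O4. C7 is a methylene joined to C3 on one side and to C5 on the other. C5 is the carbonyl carbon, and it closes the ring back onto O4. The ring in this molecule has four members. As drawn, the whole step is `O=[C:5]1[CH2:7][C@@:3](c2ccccc2)(c2ccoc2)[O:4]1>>O=[C:5]=[CH2:7].c1ccc([C:3](c2ccoc2)=[O:4])cc1`. As drawn, from left to right, this step is a [2+2] cycloreversion of a beta-lactone to a ketene and a carbonyl compound. Two bonds break, C7-C3 and O4-C5, while C7-C5 and C3-O4 each rise to a double bond.

What should we make of that from the structures alone? One would expect C7-C3 to give way first. The forecaster reasoned that positive charge on C3 would be stabilised by both aryl rings and by the lone pairs of O4. It reasoned that negative charge on C7 would spread into the carbonyl group. The forecaster argued that cleaving O4-C5 on its own would be far less favourable. It expected O4-C5 to break only after a zwitterion-like region, on a path running in two stages. The forecaster judged the overall step to be uphill, so the saddle point should lie late. It reasoned that the aryl groups would lower the barrier and that breaking the carbon-carbon bond heterolytically would still cost a good deal.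

Now we walk the path from the reactant end, and two conventions go on the board first. The level is B3LYP-D3(BJ)/def2-SVP in the gas phase and the energies are given in electronic energy, unless something else is named; a barrier is counted from the minimum at the reactant end of the path. The bond orders are of Wiberg's kind, in the IAO basis and the charges are IAO charges.

We keep our eyes on C7-C3 and O4-C5 as we go: at 1% of the stretch of the path in which the bonds change the electronic energy at B3LYP-D3(BJ)/def2-SVP in the gas phase is 14.4 kcal/mol above the minimum at the reactant end of the path, with C7-C3 at 1.66 Å (bond order 0.91), O4-C5 at 1.39 Å (0.99).

How high is the top? The calculation gives a barrier of 40.9 kcal/mol in electronic energy above the minimum at the reactant end of the path at B3LYP-D3(BJ)/def2-SVP in the gas phase. Beside it stands a barrier of 50.1 kcal/mol in electronic energy above the minimum at the reactant end of the path at ωB97M-V/def2-TZVP//B3LYP-D3(BJ)/def2-SVP in the gas phase. On the height, the blind forecast of 33.0 kcal/mol for the barrier in electronic energy above the minimum at the reactant end of the path at B3LYP-D3(BJ)/def2-SVP in the gas phase was 7.9 kcal/mol too low.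

Where does the transition state lie? The transition state lies at 50% of the stretch of the path in which the bonds change. The blind forecast that the transition state would be late does not hold: judged by how far the bond changes have come, the transition state is central.

And do the two bonds change together or one after the other? The forecast that C7-C3 would change before O4-C5 along the path holds: along the path O4-C5 lags behind C7-C3. We can put marks on the path for each bond: C7-C3 reaches half of its change at 38% of the stretch of the path in which the bonds change, and O4-C5 reaches half of its change at 66% of that stretch. At the transition state, O4-C5 is less advanced than C7-C3. For the overall shape of the path, the blind forecast that the path would run in two stages does not hold: the path runs in one stage.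

We go on over the top. Once more we read C7-C3 and O4-C5: at 98% of the stretch of the path in which the bonds change the electronic energy at B3LYP-D3(BJ)/def2-SVP in the gas phase is 27.7 kcal/mol above the minimum at the reactant end of the path, with C7-C3 at 2.85 Å (bond order 0.01), O4-C5 at 2.16 Å (0.11).

The point at 98% of that stretch is not the path's end: its energy stands 10.0 kcal/mol above the minimum at the product end of the path. For the whole step we have a reaction energy of 17.7 kcal/mol in electronic energy between the minima at the two ends of the path at B3LYP-D3(BJ)/def2-SVP in the gas phase.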